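Which groups sit on or next to the reacting atoms? In `O=c1o[cH:9][cH:7][cH:5][cH:4]1`, C4 and C9 each carry one hydrogen and lie in a six-membered ring; C4 is bonded to the carbonyl carbon and C9 to the ring oxygen. In `C[C:1]#[C:8]Br`, the two alkyne carbons carry different groups: a methyl group on C1 and a bromine atom on C8.

The step as drawn is `O=c1o[cH:9][cH:7][cH:5][cH:4]1.C[C:1]#[C:8]Br>>C[C:1]1=[C:8](Br)[C@H:4]2C(=O)O[C@@H:9]1[CH:7]=[CH:5]2`.

As drawn, from left to right, this step is a Diels-Alder reaction of a 2-pyrone with an alkyne.

Which bonds are new on the product side? Two bonds form. C4-C8 joins the ring carbon beside the carbonyl carbon to the alkyne carbon that bears bromine, and C9-C1 joins the ring carbon beside the oxygen to the alkyne carbon that bears the methyl group.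

Which bonds are gone? No pair of atoms bonded in the reactants is parted in the product, and the drawn bond orders change instead. C8-C1 drops to a double bond, C4-C5 and C7-C9 each drop to a single bond, and C5-C7 rises to a double bond.

What is the product? `C[C:1]1=[C:8](Br)[C@@H:4]2[CH:5]=[CH:7][C@H:9]1OC2=O` is one bridged bicycle holding every atom of both reactants. C4 and C9 are its bridgeheads, and three bridges of two atoms each link them: C5 and C7; C8 and C1; the carbonyl carbon and the ring oxygen.

The geometries come from B3LYP-D3(BJ)/def2-SVP and stay the same at both levels; all energies are electronic energies in the gas phase; each reaction energy is taken between the separate, relaxed molecules of the two sides.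

For this step the calculation gives a reaction energy of -40.9 kcal/mol at B3LYP-D3(BJ)/def2-SVP and of -43.6 kcal/mol at ωB97M-V/def2-TZVP: a shift of -2.7 kcal/mol.

For this class (389 counted steps), the median shift is -2.1 kcal/mol, with eight of ten between -3.2 kcal/mol and -1.2 kcal/mol; this step is among those counted and lies inside that span.

For a further step of this class, take 2.1 kcal/mol off its reaction energy at B3LYP-D3(BJ)/def2-SVP to estimate the one at ωB97M-V/def2-TZVP, give or take 1.1 kcal/mol, that span's farthest reach from its median; it is the shift's spread that the margin measures: how near either level comes to the true value is another matter.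

Worked on this step, -40.9 kcal/mol less 2.1 kcal/mol makes -43.0 kcal/mol; the value computed at ωB97M-V/def2-TZVP is -43.6 kcal/mol; 0.6 kcal/mol apart, inside the margin.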